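`CC(=O)[CH:7]=[N+:1]=[N-:8].c1coc([C:3]#[CH:4])n1>>CC(=O)[C@H:7]1[N:1]=[N:8][CH:4]=[C:3]1c1ncco1`

`CC(=O)[CH:7]=[N+:1]=[N-:8].FC(F)[C:3]#[CH:4]>>CC(=O)[C@@H:7]1[N:1]=[N:8][CH:4]=[C:3]1C(F)F`

Each of the two reactions drawn here, read from left to right, is a 1,3-dipolar cycloaddition of a diazo compound to an alkyne.

Same in both: the diazo partner is diazoacetone, with an acetyl group and one hydrogen on C7, N1 as the central nitrogen of the diazo unit and N8 as its outer nitrogen. Also the same: the other partner is a terminal alkyne, with the triple bond C3-C4 and a hydrogen on C4. In both reactions two bonds form, C7-C3 and N8-C4, and nothing is drawn as breaking. C7-N1 drops to a single bond. C3-C4 is drawn triple on the left and double on the right. The one thing changed is the group on C3. In the oxazol-2-yl member it's an oxazole ring, five atoms with one oxygen and one nitrogen, attached through the carbon between those two. In the difluoromethyl member it's a single carbon carrying two fluorines and one hydrogen. In each case the group stands directly on a reacting atom: C3 is the alkyne carbon that gets the new bond to C7. Each product is a five-membered ring of C7, N1, N8, C4 and C3, with N1-N8 and C3-C4 drawn double, the acetyl group and a hydrogen on C7, and the varied group on C3.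

Two barriers that lie 1.0 kcal/mol or less apart count as too close to call; for either member a barrier is the height above the separated molecules; the energies at both levels rest on the geometries optimised at B3LYP-D3(BJ)/def2-SVP; electronic energy and the gas phase apply to every barrier here.

At B3LYP/def2-SVP the barrier is 20.6 kcal/mol for the oxazol-2-yl member and 18.2 kcal/mol for the difluoromethyl member; the gap is 2.4 kcal/mol, and the lower barrier is the difluoromethyl member's.

The oxazol-2-yl member's barrier stands at 12.8 kcal/mol and the difluoromethyl member's at 11.3 kcal/mol at B3LYP-D3(BJ)/def2-SVP; the difluoromethyl member's is the lower by 1.5 kcal/mol.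

From B3LYP/def2-SVP to B3LYP-D3(BJ)/def2-SVP the oxazol-2-yl member's barrier moves by -7.8 kcal/mol and the difluoromethyl member's by -6.9 kcal/mol; taken as the difluoromethyl member's barrier less the oxazol-2-yl member's, the gap is -2.4 kcal/mol at B3LYP/def2-SVP and -1.5 kcal/mol at B3LYP-D3(BJ)/def2-SVP, a move of 0.9 kcal/mol.

With 407 pairs of 380 reactions of this class counted, 7.0 kcal/mol is the median size of a barrier's move and 0.7 kcal/mol that of a gap's; eight of ten gaps move by 1.7 kcal/mol or less; counted over the 283 pairs whose gap is called at B3LYP/def2-SVP: the same order at B3LYP-D3(BJ)/def2-SVP in 221, the other order in 13, too close to call in 49; this pair is one of those counted.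

If a further pair of this class is in question, carry the gap over from B3LYP/def2-SVP to B3LYP-D3(BJ)/def2-SVP unchanged and allow 1.7 kcal/mol, which covers eight cases of ten; a barrier by itself moves by 7.0 kcal/mol in the median, at least twice as far as a gap (0.7 kcal/mol); what is counted is what the change of level does to a pair's gap, not the error of either level.

For this pair the gap's move is 0.9 kcal/mol: within the 1.7 kcal/mol that covers eight cases of ten; and the order stands: the lower barrier is the difluoromethyl member's at B3LYP/def2-SVP and at B3LYP-D3(BJ)/def2-SVP.

How often such an estimate holds was counted on some computed cases of the class; for further cases it may hold less often.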